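`[CH2:2]=[N+:9]=[N-:4].C[Si](C)(C)C[C:7]#[CH:8]>>C[Si](C)(C)C[C:7]1=[CH:8][CH2:2][N:9]=[N:4]1`

`[CH2:2]=[N+:9]=[N-:4].CCO[C:7]#[CH:8]>>CCO[C:7]1=[CH:8][CH2:2][N:9]=[N:4]1`

The two reactions drawn here belong to one class: read from left to right, each is a 1,3-dipolar cycloaddition of a diazo compound to an alkyne.

Diazomethane is the partner in both the (trimethylsilyl)methyl member and the ethoxy member: C2 is its methylene carbon, N9 the central nitrogen with the formal positive charge, and N4 the terminal nitrogen with the formal negative charge. The other partner in each reaction is a terminal alkyne, in which C8 bears a hydrogen and C7 bears the substituent. In both members, two new bonds form, C2-C8 and N4-C7, and the drawing marks no bond as broken outright. C2-N9 drops to a single bond, and C8-C7 drops from a triple to a double bond. Each product holds a five-membered ring of C2, N9, N4, C7 and C8, with double bonds between N9 and N4 and between C7 and C8. The one group that is changed is the substituent on C7, an atom that gains a bond to N4. In the (trimethylsilyl)methyl member, a methylene carbon stands on C7 and links it to a silicon atom carrying three methyl groups. In the ethoxy member, an oxygen atom stands on C7 and links it to an ethyl group. Each substituent remains on C7 in the product.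

The two barriers have the same kind of zero: the separated molecules; at 1.0 kcal/mol or less a gap counts as too close to call; no structure is optimised anew for either level: the geometries are those of B3LYP-D3(BJ)/def2-SVP; the kind of energy and the medium stay the same throughout: electronic energy, in the gas phase.

The (trimethylsilyl)methyl member's barrier stands at 18.5 kcal/mol and the ethoxy member's at 19.4 kcal/mol at M06-2X/def2-TZVP; the gap, 0.9 kcal/mol, is too close to call.

At ωB97M-V/def2-TZVP, the (trimethylsilyl)methyl member has a barrier of 17.1 kcal/mol and the ethoxy member one of 18.2 kcal/mol; between the two lies a gap of 1.1 kcal/mol, the (trimethylsilyl)methyl member being the lower.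

The (trimethylsilyl)methyl member's barrier moves by -1.4 kcal/mol from M06-2X/def2-TZVP to ωB97M-V/def2-TZVP, the ethoxy member's by -1.2 kcal/mol; the ethoxy member's barrier less the (trimethylsilyl)methyl member's makes a gap of +0.9 kcal/mol before the change and of +1.1 kcal/mol after, a move of 0.2 kcal/mol.

Among 329 counted pairs that 315 reactions of the class form, 1.7 kcal/mol is the median size of a barrier's move and 0.2 kcal/mol that of a gap's; eight of ten gaps move by 0.5 kcal/mol or less; where the gap is called at M06-2X/def2-TZVP, in 252 pairs, the order holds at ωB97M-V/def2-TZVP in 239, turns in none and is too close to call in 13; this pair is among those counted.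

Should a further pair of this class come up, the gap at ωB97M-V/def2-TZVP is usually found within 0.5 kcal/mol of the gap at M06-2X/def2-TZVP; the barriers themselves move at least twice as far: 1.7 kcal/mol in the median against 0.2 kcal/mol; none of these numbers says how accurate either level is.

For this pair the gap's move is 0.2 kcal/mol: within the 0.5 kcal/mol that covers eight cases of ten; and an order that cannot be called at M06-2X/def2-TZVP is called at ωB97M-V/def2-TZVP: the lower barrier is the (trimethylsilyl)methyl member's.

How often such an estimate holds was counted on some computed cases of the class; for further cases it may hold less often.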